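Start with the bonds that have to be made and broken in `N#CC[C:1]#[CH:8].C[S:9][OH:3]>>C[S@:9](/[CH:8]=[CH:1]/CC#N)=[O:3]`: you must make C1-H3 and C8-S9, and you must break O3-H3. As drawn, from left to right, this step is a syn addition of a sulfenic acid to an alkyne over five centres, giving the vinyl sulfoxide. What are the two molecules? `[CH:8]#[C:1]CC#N` is a terminal alkyne: C8 carries one hydrogen, and C1 carries a methylene group that bears the cyano group. `C[S:9][OH:3]` is the sulfenic acid, with a methyl group on S9 and the hydrogen H3 on O3. And what is new in the product? In `C[S@@:9](=[O:3])/[CH:8]=[CH:1]/CC#N`, C1-C8, a triple bond in the alkyne, is a double bond; C1 bears the former H3 beside the methylene group, C8 bears S9 beside its hydrogen, and O3 stays on S9 as the sulfoxide oxygen, with O3-S9 going from a single to a double bond as drawn. Gas phase, electronic energies, barriers from the separated molecules; the geometries come from B3LYP-D3(BJ)/def2-SVP. At B3LYP-D3(BJ)/def2-SVP this step's barrier is 7.1 kcal/mol, at ωB97M-V/def2-TZVP 12.7 kcal/mol: a move by +5.6 kcal/mol. In its class 338 steps are computed alike, median move +6.1 kcal/mol; the middle eight tenths reach from +5.4 kcal/mol to +6.8 kcal/mol: this step lies inside that span. The barrier at ωB97M-V/def2-TZVP of a next step computed alike is estimated by its barrier at B3LYP-D3(BJ)/def2-SVP with the class's median added, give or take 0.7 kcal/mol: eight of ten or more of the counted steps lay inside. This step's own barriers, 7.1 kcal/mol at B3LYP-D3(BJ)/def2-SVP and 12.7 kcal/mol at ωB97M-V/def2-TZVP, differ by 5.6 kcal/mol; the sum with the median, 13.2 kcal/mol, is 0.5 kcal/mol off, within the allowance. This step is one of the 338 steps counted.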